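Start with the two partners as drawn, `CC(=O)/[CH:4]=[N+:9](/C)[O-:7]` and `CCCC[C:5]#[CH:6]`. C4 carries an acetyl group and a hydrogen, while N9 carries a methyl group and O7. On the other partner, C5 carries the butyl chain and C6 carries a hydrogen. Drawn in full, the step is `CC(=O)/[CH:4]=[N+:9](/C)[O-:7].CCCC[C:5]#[CH:6]>>CCCC[C:5]1=[CH:6][C@@H:4](C(C)=O)[N:9](C)[O:7]1`. As drawn, from left to right, this step is a 1,3-dipolar cycloaddition of a nitrone to an alkyne. Two bonds form, C4-C6 and O7-C5, while C4-N9 drops to a single bond and C5-C6 drops from a triple to a double bond. The product has a ring of five atoms. What I want from a drawing like this is how high the barrier sits and where the step ends.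

The forecaster reasoned that the acetyl group would pull electron density out of the dipole. It expected the alkyne, with its butyl chain, to act as the donor partner. The forecaster argued that alkynes would be poorer partners than comparable alkenes because the new bonds form at the triple-bond carbons and the terminal carbon must bend. For the overall energy, the forecaster reasoned that two pi bonds would be traded for two new single bonds. It also expected the discharge of the nitrone's charge separation to help. Against that, it expected the acetyl group to lose its conjugation with the nitrone. The forecaster thought the nitrogen-oxygen single bond in the ring would also count against the product.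

Now for the numbers. Unless something else is named, an energy here is an electronic energy at ωB97M-V/def2-TZVP on geometries from B3LYP-D3(BJ)/def2-SVP in the gas phase and a barrier is counted from the separated molecules. The calculation gives a barrier of 11.2 kcal/mol at ωB97M-V/def2-TZVP//B3LYP-D3(BJ)/def2-SVP in the gas phase, in electronic energy, above the separated molecules. The blind forecast of 17.0 kcal/mol for the barrier in electronic energy above the separated molecules at ωB97M-V/def2-TZVP//B3LYP-D3(BJ)/def2-SVP in the gas phase came out 5.8 kcal/mol too high.

The starting point of the count is a choice, and the partners also form a complex at the reactant end of the path. The same saddle point carries a barrier of 17.3 kcal/mol at ωB97M-V/def2-TZVP//B3LYP-D3(BJ)/def2-SVP in the gas phase, in electronic energy, above the complex of the two partners. Counted from the complex of the two partners the barrier in electronic energy at B3LYP-D3(BJ)/def2-SVP in the gas phase is 7.8 kcal/mol higher than counted from the separated molecules. One caution: in a basis of this size each partner borrows the other's basis functions once the two are close, which lowers the complex and the transition state by a few kcal/mol against the separated molecules (basis-set superposition).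

Next comes the method, with the geometries left as they stand. The barrier in electronic energy above the separated molecules in the gas phase, always with the saddle point and the minima on both sides as optimised at B3LYP-D3(BJ)/def2-SVP, comes to 7.8 kcal/mol at B3LYP-D3(BJ)/def2-SVP, 10.9 kcal/mol at M06-2X/6-311+G(d,p), 14.1 kcal/mol at ωB97X-D/def2-TZVP and 11.2 kcal/mol at ωB97M-V/def2-TZVP. In electronic energy in the gas phase, the change from B3LYP-D3(BJ)/def2-SVP to M06-2X/6-311+G(d,p)//B3LYP-D3(BJ)/def2-SVP raises the barrier, counted from the separated molecules, by 3.1 kcal/mol. In electronic energy in the gas phase, the change from B3LYP-D3(BJ)/def2-SVP to ωB97X-D/def2-TZVP//B3LYP-D3(BJ)/def2-SVP raises the barrier, counted from the separated molecules, by 6.3 kcal/mol.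

Last come the continuum solvents. The barrier, counted from the separated molecules, rises by 2.2 kcal/mol on the way from the gas phase into a conductor-like polarizable continuum model of toluene, at B3LYP-D3(BJ)/def2-SVP, in electronic energy. The barrier, counted from the separated molecules, rises by 2.3 kcal/mol on the way from the gas phase into the SMD (solvation model based on density) continuum model of toluene, at B3LYP-D3(BJ)/def2-SVP, in electronic energy. The barrier, counted from the separated molecules, rises by 3.9 kcal/mol on the way from the gas phase into a conductor-like polarizable continuum model of acetonitrile, at B3LYP-D3(BJ)/def2-SVP, in electronic energy. The barrier, counted from the separated molecules, rises by 3.9 kcal/mol on the way from the gas phase into the SMD (solvation model based on density) continuum model of acetonitrile, at B3LYP-D3(BJ)/def2-SVP, in electronic energy.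

That leaves the product. The step has a reaction energy of -45.2 kcal/mol at ωB97M-V/def2-TZVP//B3LYP-D3(BJ)/def2-SVP in the gas phase, in electronic energy, between the minima at the two ends of the path. The same path shows a reaction energy of -40.2 kcal/mol at B3LYP-D3(BJ)/def2-SVP in the gas phase, in electronic energy, between the minima at the two ends of the path. The full count gives a reaction energy of -52.1 kcal/mol at ωB97M-V/def2-TZVP//B3LYP-D3(BJ)/def2-SVP in the gas phase, in electronic energy, between the separate, relaxed molecules of the two sides. The blind forecast of -38.0 kcal/mol for the reaction energy in electronic energy between the separate, relaxed molecules of the two sides at ωB97M-V/def2-TZVP//B3LYP-D3(BJ)/def2-SVP in the gas phase came out 14.1 kcal/mol too high.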